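`CC(=O)c1ccc[c:3]([N+:6]#[C-:2])c1`

Study notes on this step. What sits on the reacting atoms, straight off the drawing: ring carbon C3 carries the isocyano group, with N6 bound to the ring and C2 at the free end, in `CC(=O)c1ccc[c:3]([N+:6]#[C-:2])c1>>CC(=O)c1ccc[c:3]([C:2]#[N:6])c1`. The step drawn here, read from left to right, is a rearrangement of an isocyanide to a nitrile.

The reactant, `[C-:2]#[N+:6][c:3]1cccc(C(C)=O)c1`, is a single molecule: a six-membered aromatic carbon ring with two groups on it. One is the isocyano group on C3. The other is an acetyl group, a ketone carbonyl bearing a methyl group, and it stands meta to C3, with one ring carbon between its point of attachment and C3. It is bonded to none of the three labelled atoms. Formal charges as drawn: N6 has a plus, C2 has a minus, and the molecule as a whole is neutral. N6 has two neighbours, C3 and C2. C2 has one neighbour, N6, and carries no hydrogen. C3 has three neighbours: N6 and two ring carbons, each of which bears a hydrogen. C2 and N6 are joined by a triple bond in both structures as drawn. The equation holds one molecule on each side, with no partner and no reagent. Two bonds change, both at C3: C3-N6 breaks and C3-C2 forms. The acetyl group and the remaining ring atoms are drawn identically on both sides of the arrow. In `CC(=O)c1ccc[c:3]([C:2]#[N:6])c1` the new bond is C3-C2: C3 now bears C2, C2 bears N6 as the end atom of a cyano group, and both formal charges are gone.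

Counted from the reactant at its lowest located minimum: electronic energies, gas phase, geometries from B3LYP-D3(BJ)/def2-SVP throughout. This step's barrier is 42.1 kcal/mol at B3LYP-D3(BJ)/def2-SVP and 37.0 kcal/mol at ωB97M-V/def2-TZVP: it moves by -5.1 kcal/mol. The 192 steps of its class computed alike show -5.0 kcal/mol in the median for that change, eight of ten between -5.7 kcal/mol and -4.8 kcal/mol: this step lies inside that span. What to allow for on a next step of this class computed alike: 0.7 kcal/mol around the barrier at B3LYP-D3(BJ)/def2-SVP with the class's median added, as in eight of ten or more of these steps. This step's own sum, 37.1 kcal/mol, misses its barrier at ωB97M-V/def2-TZVP by 0.1 kcal/mol: within the allowance.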